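`Cc1ccc(C(C)(C)[S@H+:6][SiH2-:2])cc1`

The bonds to be made and broken lie among the named atoms H6, Si2 and S6 of `Cc1ccc(C(C)(C)[S@H+:6][SiH2-:2])cc1>>Cc1ccc(C(C)(C)[S:6][SiH3:2])cc1`.

As drawn, from left to right, this step is a shift of a hydrogen from sulfur to silicon in the Lewis adduct of a silylene with a single thiol molecule, the second half of the insertion into the S-H bond, computed in the gas phase.

What stands on the left? One molecule, neutral overall, that carries two formal charges: plus on S6 and minus on Si2. As drawn, S6 is a sulfonium centre with three bonds, one of them to H6. Si2 has three bonds as well, and two of them go to hydrogens other than the former H6.

What stands on the right? Again one molecule, this time with no formal charge on any atom. S6 has two bonds and is the sulfur of a sulfide. Si2 has four bonds, and H6 is one of its three hydrogens.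

Which bonds differ between the two sides? One is new: Si2-H6 forms, and it stands only on the product side. One is gone: S6-H6 breaks, and it stands only on the reactant side.

What else sits at the reacting atoms? The substituent on S6 is a tertiary benzylic group, and its ring carries a methyl group para to the point of attachment. Si2 bears no carbon substituent.

A reaction energy here is the product side's energy less the reactant side's, taken between the reactant and the product, each at its lowest located minimum; in this class one molecule becomes another; a single level serves throughout, B3LYP-D3(BJ)/def2-SVP in the gas phase, for geometries and harmonic frequencies too.

The electronic reaction energy of this step, -42.3 kcal/mol, becomes -41.4 kcal/mol with zero-point energy: the correction amounts to +0.9 kcal/mol.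

The correction is a change in zero-point energy, the energy that every vibration keeps even at absolute zero: no molecule is gained or lost here, so the correction reflects stiffer or softer vibrations, not more or fewer of them.

Whatever the class, over 17,607 computed steps in which one molecule becomes another, the largest with 26 non-hydrogen atoms, the median correction is 0.0 kcal/mol, four in five from -0.9 kcal/mol to +1.9 kcal/mol; where no class is known, the rule by the count of molecules adds nothing to the electronic reaction energy; keep a margin of 1.9 kcal/mol.

The 141 steps counted for this class have their median correction at +0.8 kcal/mol, and four in five of the corrections lie between +0.7 kcal/mol and +1.0 kcal/mol; the step told here stands inside that range.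

With the class known, add 0.8 kcal/mol to a further step's electronic reaction energy to get the one with zero-point energy, with a margin of 0.2 kcal/mol, that range's farthest reach from its median, which covers at least four in five of the counted steps; a margin here is on the correction alone, not on the reaction energy's own accuracy.

On this step the rule by the count of molecules adds nothing: -42.3 kcal/mol against -41.4 kcal/mol computed, 0.9 kcal/mol apart, inside the count's margin of 1.9 kcal/mol.

By the class's median, -42.3 kcal/mol plus 0.8 kcal/mol, the estimate for this step is -41.5 kcal/mol: a gap of 0.1 kcal/mol to the computed -41.4 kcal/mol, inside the class's margin of 0.2 kcal/mol; on this step the class's rule is the closer of the two.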